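For the step `Clc1ccc([N:1]=[N+:7]=[N-:4])cc1.c1cc([C:5]#[CH:3])co1>>Clc1ccc(-[n:1]2[n:7][n:4][c:5](-c3ccoc3)[cH:3]2)cc1`, how far does the barrier differ from one level of theory to the next on the same set of optimised structures?

Two bonds have to be made, N1-C3 and N4-C5. N1 is the azide nitrogen that carries the chlorinated benzene ring, and it bonds to C3, the terminal alkyne carbon with its hydrogen. N4, the other end of the azide chain, bonds to C5, which carries the furan ring. N7 stands between N1 and N4 and takes on no new partner. C3-C5 is the triple bond of `[CH:3]#[C:5]c1ccoc1` and ends up as a ring bond of `Clc1ccc(-[n:1]2[cH:3][c:5](-c3ccoc3)[n:4][n:7]2)cc1`. The atoms N1, N7, N4, C5 and C3 make up the new five-membered ring of that product.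

As drawn, from left to right, this step is a 1,3-dipolar cycloaddition of an azide to an alkyne.

At the saddle point the reacting atoms form a ring of five atoms. This saddle point and the minima on both sides were optimised at B3LYP-D3(BJ)/def2-SVP, and every other level is a single point on those geometries. What happens to the barrier when only the basis set changes? And what happens at ωB97M-V/def2-TZVP, where the functional changes as well?

Here the level is B3LYP-D3(BJ)/def2-SVP in the gas phase, energies are told in electronic energy and a barrier is measured from the separated molecules, save where something else is named.

Taking the two basis sets in turn, from B3LYP-D3(BJ)/def2-SVP to B3LYP-D3(BJ)/6-31G(d)//B3LYP-D3(BJ)/def2-SVP the barrier, counted from the separated molecules, falls by 1.5 kcal/mol; both barriers are in electronic energy in the gas phase. With the second basis set, from B3LYP-D3(BJ)/def2-SVP to B3LYP-D3(BJ)/def2-TZVP//B3LYP-D3(BJ)/def2-SVP the barrier, counted from the separated molecules, rises by 3.4 kcal/mol; both barriers are in electronic energy in the gas phase. With the change of functional added, from B3LYP-D3(BJ)/def2-SVP to ωB97M-V/def2-TZVP//B3LYP-D3(BJ)/def2-SVP the barrier, counted from the separated molecules, rises by 5.8 kcal/mol; both barriers are in electronic energy in the gas phase.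

Now the barriers themselves, starting from the level of the geometry. The calculation begins with a 14.1 kcal/mol barrier at B3LYP-D3(BJ)/def2-SVP in the gas phase, in electronic energy, above the separated molecules. The first single point yields a 12.6 kcal/mol barrier at B3LYP-D3(BJ)/6-31G(d)//B3LYP-D3(BJ)/def2-SVP in the gas phase, in electronic energy, above the separated molecules. The second single point returns a 17.5 kcal/mol barrier at B3LYP-D3(BJ)/def2-TZVP//B3LYP-D3(BJ)/def2-SVP in the gas phase, in electronic energy, above the separated molecules. The third single point gives a 19.9 kcal/mol barrier at ωB97M-V/def2-TZVP//B3LYP-D3(BJ)/def2-SVP in the gas phase, in electronic energy, above the separated molecules.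

What separates the two sides of the step in energy? The levels come in the same order here. The optimised structures give a -71.2 kcal/mol reaction energy at B3LYP-D3(BJ)/def2-SVP in the gas phase, in electronic energy, between the separate, relaxed molecules of the two sides. The first single point yields a -73.0 kcal/mol reaction energy at B3LYP-D3(BJ)/6-31G(d)//B3LYP-D3(BJ)/def2-SVP in the gas phase, in electronic energy, between the separate, relaxed molecules of the two sides. The second single point returns a -63.8 kcal/mol reaction energy at B3LYP-D3(BJ)/def2-TZVP//B3LYP-D3(BJ)/def2-SVP in the gas phase, in electronic energy, between the separate, relaxed molecules of the two sides. The third single point gives a -71.8 kcal/mol reaction energy at ωB97M-V/def2-TZVP//B3LYP-D3(BJ)/def2-SVP in the gas phase, in electronic energy, between the separate, relaxed molecules of the two sides.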